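As someone who makes rings for a living, I start with what sits on the atoms that have to join. In `[CH2-:9][N+:8]#[C:1]C(F)F` there is a chain of three atoms, C1, N8 and C9. C1 carries a difluoromethyl group, N8 in the middle has the formal positive charge, and C9 is a methylene end with the formal negative charge. In `C[C:6](C)=[N:5]C(F)(F)F` the reacting pair is the carbon-nitrogen double bond: C6 carries two methyl groups and N5 carries a trifluoromethyl group.

Written out, the step is `FC(F)[C:1]#[N+:8][CH2-:9].C[C:6](C)=[N:5]C(F)(F)F>>C[C:6]1(C)[C:1](C(F)F)=[N:8][CH2:9][N:5]1C(F)(F)F`.

The step drawn here, read from left to right, is a 1,3-dipolar cycloaddition of a nitrile ylide to an imine.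

Two bonds form, C1-C6 and C9-N5. C6-N5 drops to a single bond, and C1-N8 drops from a triple to a double bond. The product holds a ring of five atoms, and in that ring the carbon with the two methyl groups is bonded directly to the carbon with the difluoromethyl group.

Two questions are open for a chemist who wants to use such a number. How high is the barrier on the way to this ring? And how much does the figure depend on the level chosen, with the structures left alone?

The saddle point and the minima on both sides were optimised at B3LYP-D3(BJ)/def2-SVP in the gas phase, and each other level named here is a single point on those geometries. Unless something else is named, an energy here is an electronic energy at B3LYP-D3(BJ)/def2-SVP in the gas phase and a barrier is counted from the complex of the two partners.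

On the optimised structures, the calculation finds an 8.8 kcal/mol barrier in electronic energy above the complex of the two partners at B3LYP-D3(BJ)/def2-SVP in the gas phase. The first single point gives an 11.1 kcal/mol barrier in electronic energy above the complex of the two partners at B3LYP/6-31G(d)//B3LYP-D3(BJ)/def2-SVP in the gas phase. The second single point gives a 7.3 kcal/mol barrier in electronic energy above the complex of the two partners at M06-2X/6-31G(d)//B3LYP-D3(BJ)/def2-SVP in the gas phase.

Now the whole path, from one end to the other. The optimised structures come with a reaction energy of -55.4 kcal/mol in electronic energy between the minima at the two ends of the path at B3LYP-D3(BJ)/def2-SVP in the gas phase. The first single point gives a reaction energy of -52.6 kcal/mol in electronic energy between the minima at the two ends of the path at B3LYP/6-31G(d)//B3LYP-D3(BJ)/def2-SVP in the gas phase. The second single point gives a reaction energy of -64.7 kcal/mol in electronic energy between the minima at the two ends of the path at M06-2X/6-31G(d)//B3LYP-D3(BJ)/def2-SVP in the gas phase.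

Back to the barrier, then: which way does it shift with each single point, and by how much? From B3LYP-D3(BJ)/def2-SVP to B3LYP/6-31G(d)//B3LYP-D3(BJ)/def2-SVP the barrier, counted from the complex of the two partners, rises by 2.3 kcal/mol; both barriers are in electronic energy in the gas phase. For the second single point, from B3LYP-D3(BJ)/def2-SVP to M06-2X/6-31G(d)//B3LYP-D3(BJ)/def2-SVP the barrier, counted from the complex of the two partners, falls by 1.5 kcal/mol; both barriers are in electronic energy in the gas phase.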